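What can be read off the drawings before any number is asked for? The methyl member is `C=[CH:7][N:1]=O.C[NH:4]N>>C[N:4](N)[N:1]=O.C=[CH2:7]`. The reactants are `C=[CH:7][N:1]=O` and `C[NH:4]N`; the products are `C[N:4](N)[N:1]=O` and `C=[CH2:7]`. In the reactants N4 bears H4, an amino group and a methyl group, and C7 is the vinyl carbon that bears the nitroso nitrogen N1. Two bonds form, H4-C7 and N4-N1. Two bonds break, N4-H4 and C7-N1. At the saddle point the reacting atoms make a ring of four atoms.

What is changed in the other member? Its hydrazine is `N[NH2:4]`, and its nitroso product is `N[NH:4][N:1]=O`. The methyl group on N4 is replaced by hydrogen, and nothing else differs. The varied group sits directly on an atom that gives up one bond and takes on another.

What would one think of this from the structures alone? The forecaster reasoned that the lone pair on the attacking nitrogen pushes into the nitroso nitrogen. It reasoned that a methyl group would donate electron density to that nitrogen and make the pair more available. The forecaster thought that the positive charge building on that nitrogen would be better stabilised by the methyl group. It expected some cost from placing a methyl group beside a compact ring, and it judged that cost to be the weaker effect. The forecaster therefore expected the methyl member to have the lower barrier, and it expected the margin to be small since the hydrogen transfer would carry much of the burden.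

An energy needs its convention before it means anything: what follows is electronic energy at B3LYP-D3/TZVP in the gas phase wherever nothing else is named, with each barrier counted from the separate reactants, each as the data set optimised it on its own. The energies are the RGD1 data set's own, at B3LYP-D3/TZVP; the set assigned each saddle point to its reaction with a trained classifier and reports no path followed from any of them at a DFT level; bond orders and charges are ours, at B3LYP-D3(BJ)/def2-SVP on the data set's geometries.

Which member, then: the blind forecast that the methyl member would have the lower barrier holds: the barrier in electronic energy at B3LYP-D3/TZVP in the gas phase (above the separate reactants, each as the data set optimised it on its own) for the methyl member, 49.4 kcal/mol, is lower than that for the hydrogen member, 53.3 kcal/mol. For the difference itself, the barrier in electronic energy at B3LYP-D3/TZVP in the gas phase (above the separate reactants, each as the data set optimised it on its own) of the methyl member lies 3.9 kcal/mol below that of the hydrogen member. The blind forecast of 2.0 kcal/mol for the gap by which the methyl member would lie below the other, both barriers taken in electronic energy at B3LYP-D3/TZVP in the gas phase (above the separate reactants, each as the data set optimised it on its own), came out 1.9 kcal/mol too small, which counts as a hit.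

What has to be known about the saddle points? A measure is needed for how far a bond has come: by bond order is meant the Wiberg bond order in the IAO basis, at B3LYP-D3(BJ)/def2-SVP on the data set's geometries. The varied group stands on N4. The bond to ask about next is N4-N1, set against the breaking C7-N1. In the calculation, C7-N1 is further along than N4-N1 at the transition state of the methyl member, and C7-N1 is further along than N4-N1 at the transition state of the hydrogen member. Next comes the other bond of N4, again beside C7-N1: at the transition state of the methyl member, C7-N1 is further along than N4-H4, and C7-N1 is further along than N4-H4 at the transition state of the hydrogen member. For the two forming bonds, at the transition state of the methyl member, H4-C7 and N4-N1 are about equally far along, and H4-C7 and N4-N1 are about equally far along at the transition state of the hydrogen member. Where does each saddle point stand between its two sides? By the computed bond orders, the transition state is central in both members. Set side by side, the two members are about the same in the mean share of their change in bond order that the four forming and breaking bonds have made, the share of its change in bond order that H4-C7 has made, the share of its change in bond order that N4-N1 has made, the share of its change in bond order that N4-H4 has made, the share of its change in bond order that C7-N1 has made and the synchronicity, all at the transition state.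

What remains is the energy of the product side. There the reaction energy in electronic energy at B3LYP-D3/TZVP in the gas phase (between the molecules of the two sides, each as the data set optimised it on its own) for the methyl member, -11.9 kcal/mol, is lower than that for the hydrogen member, -10.2 kcal/mol.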